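I start at the reactant end. Two separate molecules, so I write them down and read the labels. The step as drawn: `C[C:5]#[N+:7][S-:3].CC[CH:8]=[C:2](C)C>>CC[C@@H:8]1[S:3][N:7]=[C:5](C)[C:2]1(C)C`.

Left partner first. C5 carries a methyl group and is triple-bonded to N7. N7 carries the formal plus charge and is joined to S3. S3 is the terminal atom and carries the formal minus charge. So the chain runs C5, N7, S3, and its two ends are C5 and S3.

Right partner next. C8 and C2 share the double bond. C8 carries an ethyl group and one hydrogen. C2 carries two methyl groups.

Now the right side of the arrow. C5 is bonded to C2. S3 is bonded to C8. Two bonds form, C5-C2 and S3-C8. The product holds a five-membered ring. I walk it by name: C8, S3, N7, C5, C2, and back to C8. C5-N7 is drawn triple on the left and double on the right. C2-C8 drops to a single bond. Both formal charges are gone in the product. C8 is a stereocentre there, with its ethyl group and its hydrogen in place.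

That is all the drawing gives me, and I take it as my starting point. As drawn, from left to right, this step is a 1,3-dipolar cycloaddition of a nitrile sulfide to an alkene.

Now I want energies and bonds along the path. Barriers are counted from the complex of the two partners; unless something else is named they are given in electronic energy, in the gas phase, at B3LYP-D3(BJ)/def2-SVP. By bond order is meant the Wiberg bond order in the IAO basis. The path has a single stage.

How high is the climb from the complex? The climb comes out as a 14.9 kcal/mol barrier in electronic energy above the complex of the two partners at B3LYP-D3(BJ)/def2-SVP in the gas phase. Beside it stands an 18.7 kcal/mol barrier in electronic energy above the complex of the two partners at ωB97M-V/def2-TZVP//B3LYP-D3(BJ)/def2-SVP in the gas phase.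

Where does the transition state lie? The transition state lies at 32% of the stretch of the path in which the bonds change. Judged by how far the bond changes have come, the transition state is early.

I commit to that and move on. My eyes go to C5 and C2, and to S3 and C8.

Where do these four atoms stand once the path is beyond the transition state? At 49% of the stretch of the path in which the bonds change the electronic energy at B3LYP-D3(BJ)/def2-SVP in the gas phase is 11.0 kcal/mol above the complex of the two partners, with C5-C2 at 2.02 Å (bond order 0.54), S3-C8 at 2.64 Å (0.47).

I stay with the same two pairs, C5 with C2 and S3 with C8.

What do they show near the close of the stretch? At 99% of that stretch the energy is -23.9 kcal/mol, with C5-C2 at 1.56 Å (bond order 0.94), S3-C8 at 2.14 Å (0.86).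

I note that the point at 99% of that stretch is not the path's end: its energy stands 11.1 kcal/mol above the minimum at the product end of the path. The calculation finds a -35.0 kcal/mol reaction energy in electronic energy between the minima at the two ends of the path at B3LYP-D3(BJ)/def2-SVP in the gas phase. B3LYP-D3(BJ)/def2-SVP puts this step's reaction energy too high: on the same geometries ωB97M-V/def2-TZVP gives -44.2 kcal/mol.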